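`C[N+:7](=[CH2:3])[N-:4]C(=O)C(F)(F)F.N#CC[C:1]#[CH:2]>>C[N:7]1[CH2:3][C:1](CC#N)=[CH:2][N:4]1C(=O)C(F)(F)F`

`C[N+:7](=[CH2:3])[N-:4]C(=O)C(F)(F)F.Clc1ccc([C:1]#[CH:2])cc1>>C[N:7]1[CH2:3][C:1](c2ccc(Cl)cc2)=[CH:2][N:4]1C(=O)C(F)(F)F`

The two reactions shown share their class: either one, taken from left to right as drawn, is a 1,3-dipolar cycloaddition of an azomethine imine to an alkyne.

One change separates the two drawings: the group on C1 is cyanomethyl in the cyanomethyl member and 4-chlorophenyl in the 4-chlorophenyl member. Each left-hand side holds two molecules. The azomethine imine is shared, `C[N+:7](=[CH2:3])[N-:4]C(=O)C(F)(F)F`: N7 carries the formal plus charge and a double bond to the methylene carbon C3, and its neighbour N4 carries the formal minus charge and the trifluoroacetyl group. The alkyne partner is `N#CC[C:1]#[CH:2]` in the cyanomethyl member and `Clc1ccc([C:1]#[CH:2])cc1` in the 4-chlorophenyl member, with C1 and C2 joined by the triple bond and C2 bearing the hydrogen. Each right-hand side is one molecule, `C[N:7]1[CH2:3][C:1](CC#N)=[CH:2][N:4]1C(=O)C(F)(F)F` for the cyanomethyl member and `C[N:7]1[CH2:3][C:1](c2ccc(Cl)cc2)=[CH:2][N:4]1C(=O)C(F)(F)F` for the 4-chlorophenyl member. Its five-membered ring holds two nitrogens and three carbons. In both members, two bonds form: C3-C1 and N4-C2. No drawn bond breaks. C3-N7 drops to a single bond. C1-C2 is triple on the left-hand side and double on the right-hand side. The formal charges on N7 and N4 are gone. The changed group stands directly on C1 on both sides, an atom whose bonds change, and next to C2. On the right-hand side it is also next to C3. In the cyanomethyl member, a methylene carbon joins C1 to the cyano group. In the 4-chlorophenyl member, a benzene ring carbon is bonded to C1, and the chlorine stands para to that carbon.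

Either member's reaction energy is a difference between the separate, relaxed molecules of the two sides: right-hand side less left-hand side; the four numbers rest on the structures optimised at B3LYP-D3(BJ)/def2-SVP, on which the harmonic frequencies are computed at the same level; lower means more negative or less positive, and a lower member is named only where the two differ by more than 1.0 kcal/mol; only the kind of energy changes; level and medium stay B3LYP-D3(BJ)/def2-SVP and the gas phase; free energy is meant at 298.15 K, with each molecule as an ideal gas at 1 atm; a product that is one molecule has less free motion than the two reactants had, and only the free energy counts that loss of entropy.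

The cyanomethyl member's reaction energy in electronic energy amounts to -62.9 kcal/mol, the 4-chlorophenyl member's to -61.6 kcal/mol, so that the cyanomethyl member lies 1.3 kcal/mol lower.

In free energy the cyanomethyl member shows a reaction energy of -44.8 kcal/mol, the 4-chlorophenyl member one of -43.7 kcal/mol, so that the cyanomethyl member lies 1.1 kcal/mol lower.

Run the 4-chlorophenyl member's reaction forwards and the cyanomethyl member's backwards, on paper: the energy of that exchange is the 4-chlorophenyl member's reaction energy less the cyanomethyl member's.

Between electronic energy and free energy the shifts in reaction energy are +18.1 kcal/mol for the cyanomethyl member, +17.9 kcal/mol for the 4-chlorophenyl member; with its sign, the difference is +1.3 kcal/mol before and +1.1 kcal/mol after the change, 0.2 kcal/mol apart.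

For 263 counted pairs from 257 reactions of the class, a pair's difference changes by a median of 0.5 kcal/mol, against 18.0 kcal/mol for a reaction energy alone, both as sizes; in eight pairs out of ten the change is 1.0 kcal/mol or less; 197 pairs can be ranked in electronic energy, and in free energy the ranking is unchanged in 194, reversed in none and lost, as too close, in 3; the pairs counted for the class include this pair.

If a further pair from the class is to be judged, the difference in free energy can be put equal to the one in electronic energy, a rule that is off by 1.0 kcal/mol or less eight times out of ten; of the 197 ranked pairs the ranking survives in 194; a difference changes by 0.5 kcal/mol in the median, a reaction energy on its own shifts by 18.0 kcal/mol: at least twice as much; the counts compare one setting with the other and give no verdict on the harmonic treatment.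

This pair: a change of 0.2 kcal/mol in the difference, within the 1.0 kcal/mol that covers eight pairs in ten; the ranking is the same both times: the cyanomethyl member lies lower in electronic energy and in free energy.

How often such an estimate holds was counted on some computed cases of the class; for further cases it may hold less often.

With the geometries unchanged, a better level, ωB97M-V/def2-TZVP, gives electronic reaction energies of -60.2 kcal/mol for the cyanomethyl member and -58.4 kcal/mol for the 4-chlorophenyl member.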